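Which bonds have to be made and broken in `[N-:2]=[N+:1]=[O:9].C[C:7]#[C:5]c1cccnc1>>C[c:7]1[n:2][n:1][o:9][c:5]1-c1cccnc1`, and what stands at each reacting atom?

The step drawn here, read from left to right, is a 1,3-dipolar cycloaddition of nitrous oxide to an alkyne.

O9-C5 and N2-C7 have to be made, and no pair of bonded atoms has to be parted outright. Nitrous oxide is a chain of three atoms: N2 at one end carries the formal negative charge, N1 in the middle carries the formal positive charge and is drawn double-bonded to both neighbours, and O9 stands at the other end. The alkyne has its triple bond between C5 and C7. C7 bears a methyl group. C5 bears a pyridine ring, attached through a ring carbon with one further ring carbon between it and the ring nitrogen. O9-N1 drops to a single bond, and C5-C7 drops to a double bond. The product has a new five-membered ring, made up of O9, N1, N2, C7 and C5, in which C5 bears O9 and the pyridine ring, and C7 bears N2 and the methyl group. The formal charges of nitrous oxide are absent from it.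

Both barriers start from the separated molecules; B3LYP-D3(BJ)/def2-SVP, gas phase, is the level of geometries, harmonic frequencies and energies alike; in this class two molecules meet at the saddle point. Vibrations keep half a quantum each even at absolute zero: the zero-point energy; its change on the way to the saddle point goes into the barrier. The electronic barrier of this step, 24.5 kcal/mol, becomes 25.2 kcal/mol with zero-point energy: the correction amounts to +0.7 kcal/mol. In the 119 steps counted for this class the median correction is +0.6 kcal/mol, four in five from +0.5 kcal/mol to +0.7 kcal/mol; this step's correction lies at the upper end of that range. On a further step of the class add 0.6 kcal/mol to the electronic barrier and keep a margin of 0.1 kcal/mol: that held in at least four of five counted steps. Tried on this step: 24.5 kcal/mol and 0.6 kcal/mol add up to 25.1 kcal/mol; the calculation gives 25.2 kcal/mol: 0.1 kcal/mol off, inside the margin.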